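The groups at the reacting atoms can be read straight off `C=[CH:5]C.N[N:3](N)[CH:7]=O>>C=[C:5](C)[CH:7]=O.N[NH:3]N`. In this step a carbon-carbon bond forms, a hydrogen-nitrogen bond forms, a carbon-hydrogen bond breaks and a carbon-nitrogen bond breaks; the steps of its class, steps that start from two molecules, taken from a public data set and computed anew, all share this pattern of bonds between the same elements. Of a structure only the changing bonds, and which of them have an atom in common, decide on membership; 10 non-hydrogen atoms is the largest member's size. Propene brings C5, its middle carbon, which carries a methyl group, a double bond to a methylene end, and the hydrogen H5. That hydrogen is the only one on C5, and the methylene end carries two of its own. The other molecule is a triazane with a formyl group on its middle nitrogen. N3 carries two amino groups and the formyl carbon C7, and it has no hydrogen of its own as drawn, while each amino group has two. C7 carries a hydrogen and a double bond to oxygen. Both molecules are neutral open chains. H5 and the formyl group trade places between C5 and N3: C5-H5 breaks and N3-C7 breaks, C5-C7 forms and H5-N3 forms. At the saddle point C5, H5, N3 and C7 make up a ring of four atoms. The new bonds leave C5 bearing the formyl group, in methacrolein, and N3 bearing the former H5, in triazane. Geometries from B3LYP-D3(BJ)/def2-SVP; on them electronic energies in the gas phase, barriers from the separated molecules. 70.7 kcal/mol at B3LYP/def2-SVP, 64.8 kcal/mol at B3LYP-D3(BJ)/def2-SVP: this step's barrier moves by -5.9 kcal/mol between the two. Eight of ten of the 130 steps of its class computed alike show a move between -7.7 kcal/mol and -4.8 kcal/mol, with a median of -6.1 kcal/mol: this step lies inside that span. What carries over to a next step computed alike is the barrier at B3LYP/def2-SVP plus the class's median, with an allowance of 1.6 kcal/mol, as an estimate of the barrier at B3LYP-D3(BJ)/def2-SVP: the sum lay that near in eight of ten or more of the steps counted. This step's own two misses: 5.9 kcal/mol with nothing added, 0.2 kcal/mol with the median added (64.6 kcal/mol against 64.8 kcal/mol); the second is within the allowance. This step belongs to the 130 steps counted.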